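`C=CC[N+:6](=[CH2:7])[O-:4].COB(OC)[C:9]#[CH:3]>>C=CC[N:6]1[CH2:7][C:9](B(OC)OC)=[CH:3][O:4]1`

`C=CC[N+:6](=[CH2:7])[O-:4].C[Si](C)(C)[C:9]#[CH:3]>>C=CC[N:6]1[CH2:7][C:9]([Si](C)(C)C)=[CH:3][O:4]1`

Taken from left to right as drawn, the one reaction is a 1,3-dipolar cycloaddition of a nitrone to an alkyne and so is the other.

The single change is one group on C9: the dimethoxyboryl member has a dimethoxyboryl group there, the trimethylsilyl member a trimethylsilyl group. In each member the left-hand side holds two separate molecules. The nitrone is the same in both: N6 carries the allyl group, a double bond to the methylene carbon C7, and O4, with a formal plus charge on N6 and a formal minus charge on O4. Its partner is a terminal alkyne with a triple bond between C9 and C3. The right-hand side holds one neutral molecule, a five-membered ring running N6, C7, C9, C3, O4 and back to N6. The bond changes are the same for both members. Two bonds form, C7-C9 and O4-C3, and these close the ring. C7-N6 drops to a single bond. C9-C3 is a triple bond on the left-hand side and a double bond on the right-hand side. No connection between two atoms is gone. The changed group sits directly on C9, an atom whose bonds change: on the left-hand side it is on the alkyne carbon, on the right-hand side on the ring carbon that holds the new bond to C7 and the double bond to C3.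

Either member's reaction energy is a difference between the separate, relaxed molecules of the two sides: right-hand side less left-hand side; the four numbers rest on the structures optimised in the gas phase; only the medium changes; the reaction energies stay electronic and at B3LYP-D3(BJ)/def2-SVP; a difference of 1.0 kcal/mol or less is too close to call; above that, the lower reaction energy is the more negative or less positive one.

In the gas phase, -49.4 kcal/mol is computed as the reaction energy of the dimethoxyboryl member, -47.3 kcal/mol as that of the trimethylsilyl member, so that the dimethoxyboryl member lies 2.1 kcal/mol lower.

Taken in a conductor-like polarizable continuum model of toluene, the reaction energy is -46.7 kcal/mol in the dimethoxyboryl member's case and -44.6 kcal/mol in the trimethylsilyl member's: a difference of 2.1 kcal/mol, and the dimethoxyboryl member lies lower.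

Subtracting the dimethoxyboryl member's reaction energy from the trimethylsilyl member's gives the energy of a formal exchange: the trimethylsilyl member's reaction forwards, the dimethoxyboryl member's backwards.

The step from the gas phase to the conductor-like model of toluene changes the reaction energy of the dimethoxyboryl member by +2.7 kcal/mol and that of the trimethylsilyl member by +2.7 kcal/mol: the difference stays at +2.1 kcal/mol, the same to the tenth.

For 301 pairs from 307 reactions of the class, by size, reaction energies shift by 2.9 kcal/mol in the median and differences change by 0.2 kcal/mol; eight in ten differences change by no more than 0.5 kcal/mol; 193 pairs can be ranked in the gas phase, and in the conductor-like model of toluene the ranking is unchanged in 183, reversed in none and lost, as too close, in 10; that count includes this pair.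

Looking ahead to the next pair of this class, estimate the difference in the conductor-like model of toluene by the one in the gas phase; eight times out of ten the two lie within 0.5 kcal/mol; the ranking is kept in 183 of 193 ranked pairs; the 0.2 kcal/mol of a difference compares with 2.9 kcal/mol for a reaction energy on its own: at least double; the counts compare one setting with the other and give no verdict on the continuum model.

In this pair the difference is the same to the tenth at both settings, within the rule's 0.5 kcal/mol; in the gas phase as in the conductor-like model of toluene, the lower reaction energy belongs to the dimethoxyboryl member.

How often such an estimate holds was counted on some computed cases of the class; for further cases it may hold less often.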